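`FC(F)[C:5]#[N+:9][S-:2].C[C:7](C)=[CH:4]c1ccco1>>C[C:7]1(C)[S:2][N:9]=[C:5](C(F)F)[C@@H:4]1c1ccco1`

`[CH:5]#[N+:9][S-:2].C[C:7](C)=[CH:4]c1ccco1>>C[C:7]1(C)[S:2][N:9]=[CH:5][C@H:4]1c1ccco1`

The two reactions drawn here belong to one class: read from left to right, each is a 1,3-dipolar cycloaddition of a nitrile sulfide to an alkene.

The alkene stays the same in both reactions, and so do the atoms that join up. The difluoromethyl member and the hydrogen member each start from an alkene with C7 and C4 as its double-bonded carbons. C7 carries two methyl groups. C4 carries one hydrogen and a furan ring, a five-membered ring with one oxygen, attached through the carbon next to that oxygen. The partner in each member is a nitrile sulfide, a chain of three atoms, C5, N9 and S2, with C5 triple-bonded to N9, a formal plus charge on N9 and a formal minus charge on S2.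

Two bonds form: C5-C4 and S2-C7. No bond breaks outright. C4-C7 drops to a single bond, and C5-N9, drawn triple in the nitrile sulfide, is drawn double in the product.

The one group that changes sits on C5. In the difluoromethyl member C5 carries a difluoromethyl group, and in the hydrogen member it carries a plain hydrogen. C5 is itself a reacting atom: it gains the bond to C4.

Each product is a five-membered ring of S2, N9, C5, C4 and C7, with the formal charges gone. C7 keeps its two methyl groups and is bonded to S2, and C4 keeps its hydrogen and furan ring and is drawn as a stereocentre.

A barrier means, for both members, the height above the separated molecules; the geometries come from B3LYP-D3(BJ)/def2-SVP for both levels; the kind of energy and the medium stay the same throughout: electronic energy, in the gas phase; two barriers that lie 1.0 kcal/mol or less apart count as too close to call. At B3LYP-D3(BJ)/def2-SVP the calculation gives 3.1 kcal/mol for the difluoromethyl member and 7.6 kcal/mol for the hydrogen member; between the two lies a gap of 4.5 kcal/mol, the difluoromethyl member being the lower. At B3LYP-D3(BJ)/def2-TZVP the barrier is 6.9 kcal/mol for the difluoromethyl member and 10.0 kcal/mol for the hydrogen member, a gap of 3.1 kcal/mol with the difluoromethyl member as the lower. The barriers move by +3.8 kcal/mol for the difluoromethyl member and by +2.4 kcal/mol for the hydrogen member between B3LYP-D3(BJ)/def2-SVP and B3LYP-D3(BJ)/def2-TZVP; with its sign, as the hydrogen member's barrier less the difluoromethyl member's, the gap reads +4.5 kcal/mol and then +3.1 kcal/mol: a move of 1.4 kcal/mol. Over 522 counted pairs, made of 364 reactions of this class, barriers move by 2.7 kcal/mol in the median, gaps by 0.4 kcal/mol, each taken without its sign; in eight of ten pairs the gap moves by 0.8 kcal/mol at most; where the gap is called at B3LYP-D3(BJ)/def2-SVP, in 284 pairs, the order holds at B3LYP-D3(BJ)/def2-TZVP in 254, turns in none and is too close to call in 30; the count holds this pair too. As for a further pair of this class, the gap at B3LYP-D3(BJ)/def2-TZVP is usually found within 0.8 kcal/mol of the gap at B3LYP-D3(BJ)/def2-SVP; the barriers themselves move at least twice as far: 2.7 kcal/mol in the median against 0.4 kcal/mol; how true either level is lies outside these numbers. With 1.4 kcal/mol, the move of this pair's gap lies beyond the 0.8 kcal/mol that eight of ten keep; and the order stands: the lower barrier is the difluoromethyl member's at B3LYP-D3(BJ)/def2-SVP and at B3LYP-D3(BJ)/def2-TZVP.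

How often such an estimate holds was counted on some computed cases of the class; for further cases it may hold less often.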